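I start at the reactant end of the path, with the molecule as drawn and every bond in its place. The step is `CC(C)C[C:4]1=[CH:1][C@@H:8](C)[S:7](=O)(=O)[CH2:3]1>>CC(C)C[C:4](/[CH:1]=[CH:8]/C)=[CH2:3].O=[S:7]=O`. The step drawn here, read from left to right, is a cheletropic loss of sulfur dioxide from a 3-sulfolene to a diene.

I read the left side atom by atom. The ring has five atoms: C4, C1, C8, S7 and C3. S7 carries two oxygens, each by a double bond. C8 carries a methyl group and one hydrogen. C1 carries one hydrogen. C3 is a methylene carbon. C4 carries the isobutyl group. The one carbon-carbon double bond in the ring joins C4 and C1.

Now the right side. Sulfur dioxide stands alone, made of S7 and its two oxygens. The other species is an open chain, the diene. Its four carbons run in a row: C3, C4, C1, C8. The methyl group is still on C8, and the isobutyl group is still on C4.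

I count what has to change. Two bonds break: C8-S7 and C3-S7. These are the two bonds that tie S7 into the ring. S7 leaves with both oxygens. No bond forms between atoms that were apart. The rest happens among the carbons. C8-C1 rises to a double bond. C4-C3 rises to a double bond. C1-C4 drops to a single bond. So one double bond in the ring gives way to two double bonds in the chain, one on each side of C1-C4.

That leaves my questions. Where on the path does the transition state lie? How high is it? How many stages does the path have? Do C8-S7 and C3-S7 change together or one after the other? I leave all of them open and follow the path.

I need my terms fixed now. What follows is electronic energy at B3LYP-D3(BJ)/def2-SVP in the gas phase wherever nothing else is named, with each barrier counted from the minimum at the reactant end of the path. Also, by bond order is meant the Wiberg bond order in the IAO basis.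

I go to the two bonds on S7 and take their lengths and orders: 50% into the stretch of the path in which the bonds change, the electronic energy at B3LYP-D3(BJ)/def2-SVP in the gas phase stands at 19.1 kcal/mol above the minimum at the reactant end of the path; C8-S7 is 2.40 Å long (bond order 0.33), C3-S7 is 2.07 Å long (0.53).

Now I look for the top of the path. The transition state lies at 56% of the stretch of the path in which the bonds change, and judged by how far the bond changes have come, the transition state is central.

Next comes its height. The calculation puts it at a 19.5 kcal/mol barrier in electronic energy above the minimum at the reactant end of the path at B3LYP-D3(BJ)/def2-SVP in the gas phase. Beside it I set a 33.4 kcal/mol barrier in electronic energy above the minimum at the reactant end of the path at ωB97M-V/def2-TZVP//B3LYP-D3(BJ)/def2-SVP in the gas phase.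

What about the number of stages? The path has a single stage.

I turn to the two bonds on S7 and set one against the other. Which of them has come further at the transition state? At the transition state, C3-S7 is less advanced than C8-S7. I want each bond's own midpoint too. C8-S7 reaches half of its change at 47% of the stretch of the path in which the bonds change, and C3-S7 reaches half of its change at 60% of that stretch.

Now I cross the transition state. I look at S7 once again: 74% into the stretch of the path in which the bonds change, the electronic energy at B3LYP-D3(BJ)/def2-SVP in the gas phase stands at 16.6 kcal/mol above the minimum at the reactant end of the path; C8-S7 is 2.65 Å long (bond order 0.12), C3-S7 is 2.40 Å long (0.23). At 74% of that stretch the path is not yet at its end: the energy there lies 11.4 kcal/mol above the minimum at the product end of the path. The calculation gives a reaction energy in electronic energy between the minima at the two ends of the path at B3LYP-D3(BJ)/def2-SVP in the gas phase that comes to 5.2 kcal/mol. With the geometries unchanged, a better level, ωB97M-V/def2-TZVP, gives this step a reaction energy of +17.3 kcal/mol.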